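The starting molecule is `C=N/[C:3](O)=[CH:4]\[C:5](=[O:6])[NH2:9]`. C3 carries a hydroxyl group and the nitrogen of a methylene imine, and it is joined by a double bond to C4. C4 bears one hydrogen and is bonded to C5, the carbon of a primary amide: O6 is doubly bonded to C5, and N9 with its two hydrogens is singly bonded to it.

What has to happen to reach `C=N[C:3](O)([CH:4]=[C:5]=[O:6])[NH2:9]`? The amino nitrogen moves across C4. C3-N9 forms and C5-N9 breaks. C3-C4 drops to a single bond and C5-C4 rises to a double bond. In the product C3 holds four single bonds, to the hydroxyl oxygen, the imine nitrogen, N9 and C4, while C4, C5 and O6 stand in a cumulated row. At the transition state the reacting atoms C3, C4, C5 and N9 form a ring of four atoms.

What would one expect from the drawings alone? The forecaster reasoned that a shift of an amino group through such a small cyclic arrangement should be costly. It reasoned that giving up the amide's delocalisation into O6 and building a cumulated end would add to the cost. The forecaster thought that C3 with its hydroxyl and imine neighbours would offer the nitrogen lone pair little incentive to add. The product was expected to lie high in energy, so the transition state should come late on the path. The forecaster expected C5-N9 to stretch before N9 could come within bonding reach of C3. It expected no hidden intermediate and no plateau, so the path should run in one stage.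

Now along the computed path. Two conventions are needed: barriers are counted from the minimum at the reactant end of the path; unless something else is named they are given in electronic energy, in the gas phase, at B3LYP-D3(BJ)/def2-SVP. For the bonds, the bond orders are of Wiberg's kind, in the IAO basis and the charges are IAO charges.

Where do N9 and its two carbon partners stand at the start of the bond changes? The calculation finds that 1% into the stretch of the path in which the bonds change, the electronic energy at B3LYP-D3(BJ)/def2-SVP in the gas phase stands at 31.0 kcal/mol above the minimum at the reactant end of the path; C3-N9 is 2.58 Å long (bond order 0.03), C5-N9 is 1.40 Å long (1.12).

How high is the top? The saddle point stands for a 54.1 kcal/mol barrier in electronic energy above the minimum at the reactant end of the path at B3LYP-D3(BJ)/def2-SVP in the gas phase. A single-point energy on the same geometry yields a 52.9 kcal/mol barrier in electronic energy above the minimum at the reactant end of the path at ωB97M-V/def2-TZVP//B3LYP-D3(BJ)/def2-SVP in the gas phase. On the height, the blind forecast of 50.0 kcal/mol for the barrier in electronic energy above the minimum at the reactant end of the path at B3LYP-D3(BJ)/def2-SVP in the gas phase was 4.1 kcal/mol too low.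

Where on the path does that top lie? The transition state comes at 42% of the stretch of the path in which the bonds change. The blind forecast that the transition state would be late does not hold: judged by how far the bond changes have come, the transition state is early.

What can be said of the sequence of the two bonds to N9? For the new bond, C3-N9 is half changed at 47% of the stretch of the path in which the bonds change. For the old bond, C5-N9 is half changed at 63% of that stretch. As to the sequence: the blind forecast that C5-N9 would change before C3-N9 along the path has the numbers leaning against it: they put C3-N9 ahead, though not by enough on every measure for a firm call.

Does anything interrupt the path? The forecast that the path would run in one stage holds: the path runs in one stage.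

The place left to look at is the product end, where N9 sits on C3 and C5 belongs to the cumulated row: 99% into the stretch of the path in which the bonds change, the electronic energy at B3LYP-D3(BJ)/def2-SVP in the gas phase stands at 30.2 kcal/mol above the minimum at the reactant end of the path; C3-N9 is 1.46 Å long (bond order 0.97), C5-N9 is 2.33 Å long (0.09).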